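`C[c:9]1oc(=O)[cH:5][cH:4][cH:7]1.OC[C:1]#[CH:2]>>C[C@@:9]12OC(=O)[C@@H:5]([CH:4]=[CH:7]1)[C:1](CO)=[CH:2]2`

`C[c:9]1oc(=O)[cH:5][cH:4][cH:7]1.FC(F)(F)[C:1]#[CH:2]>>C[C@:9]12OC(=O)[C@H:5]([CH:4]=[CH:7]1)[C:1](C(F)(F)F)=[CH:2]2`

The two reactions shown share their class: either one, taken from left to right as drawn, is a Diels-Alder reaction of a 2-pyrone with an alkyne.

The single change between the two structures is the group on C1: the hydroxymethyl member carries a hydroxymethyl group there, the trifluoromethyl member a trifluoromethyl group. The left-hand side of each reaction holds two molecules. One is the pyrone, with a methyl group on C9 and with C5, C4 and C7 as the ring carbons that link C9 to the carbonyl carbon by the long way round; the ring oxygen joins C9 to that carbonyl carbon directly. The other is a terminal alkyne, with C1 and C2 as its triple-bonded carbons and a hydrogen on C2. The right-hand side holds one bicyclic molecule, with C5 and C9 as its bridgeheads. Two bonds form: C5-C1 and C9-C2. No pair of bonded atoms comes apart. C1-C2 drops from a triple to a double bond, C5-C4 and C7-C9 each drop to a single bond, and C4-C7 rises to a double bond. In both members the changed group stands directly on C1, an atom whose bonds change: on the alkyne carbon on the left-hand side, and on the carbon of the new bridge that is bonded to C5 on the right-hand side.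

The structures of reactants and products were optimised once, at B3LYP-D3(BJ)/def2-SVP, and both levels use them; for both members the reaction energy is taken between the separate, relaxed molecules of the two sides, right-hand side less left-hand side; reaction energies are ranked with their signs, the more negative being the lower, and not ranked at 1.0 kcal/mol or less apart; only the level changes; the reaction energies stay electronic and in the gas phase.

At B3LYP-D3(BJ)/def2-SVP, -37.6 kcal/mol is computed as the reaction energy of the hydroxymethyl member, -42.1 kcal/mol as that of the trifluoromethyl member; the two differ by 4.5 kcal/mol, with the trifluoromethyl member the lower.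

The hydroxymethyl member has a reaction energy of -30.3 kcal/mol at B3LYP-D3(BJ)/def2-TZVP, the trifluoromethyl member one of -34.8 kcal/mol: a difference of 4.5 kcal/mol, and the trifluoromethyl member lies lower.

The difference, the trifluoromethyl member's reaction energy less the hydroxymethyl member's, is what a formal exchange would cost or give: the trifluoromethyl member's reaction forwards together with the hydroxymethyl member's backwards.

As the level changes, the hydroxymethyl member's reaction energy shifts by +7.3 kcal/mol, the trifluoromethyl member's by +7.3 kcal/mol; the difference is -4.5 kcal/mol both times: unchanged to the tenth.

From 315 reactions of this class 533 pairs were formed and counted: 0.5 kcal/mol is the median size of a difference's change, 7.0 kcal/mol that of a reaction energy's shift; in eight pairs out of ten the change is 1.0 kcal/mol or less; of 414 pairs with a lower member at B3LYP-D3(BJ)/def2-SVP, that member is still the lower at B3LYP-D3(BJ)/def2-TZVP in 377, the other one in none, and the call is too close in 37; this pair was itself counted.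

Given a further pair from this class, take the difference as it stands at B3LYP-D3(BJ)/def2-SVP and use that value at B3LYP-D3(BJ)/def2-TZVP: eight pairs out of ten stay within 1.0 kcal/mol; in 377 of the 414 ranked pairs the lower member stays the same; the 0.5 kcal/mol of a difference compares with 7.0 kcal/mol for a reaction energy on its own: at least double; the accuracy of either level is not what these counts test.

The rule holds exactly here: the difference is the same to the tenth at both settings; the trifluoromethyl member stays the lower member, at B3LYP-D3(BJ)/def2-SVP and at B3LYP-D3(BJ)/def2-TZVP.

How often such an estimate holds was counted on some computed cases of the class; for further cases it may hold less often.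

With the geometries unchanged, a better level, ωB97M-V/def2-TZVP, gives reaction energies of -39.6 kcal/mol for the hydroxymethyl member and -44.4 kcal/mol for the trifluoromethyl member.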